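Start with what sits on the reacting atoms. The two-carbon partner `[CH2:1]=[CH2:3]` carries only hydrogens on C1 and C3. The other partner, `C=[C:9]=[C:6](O)[CH2:2]O`, is an allene: C9 is its central carbon, joined by double bonds to an unlabelled methylene end and to C6. C6 bears a hydroxyl group and is bonded to C2, which bears a second hydroxyl group and the hydrogen H2. The product is `C=[C:9](/[C:6](O)=[CH:2]\O)[CH2:3][CH3:1]`.

Comparing the two sides of the equation gives the bond changes. C3-C9 forms and joins the two molecules. C2-H2 breaks, and C1-H2 forms, so the hydrogen ends up on the former alkene carbon. C6-C9 drops to a single bond, C6-C2 rises to a double bond, and C3-C1 drops to a single bond. The atoms C1, C3, C9, C6, C2 and H2 make up a ring of six at the transition state. The methylene end on C9 keeps its double bond throughout.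

From the structures alone, the forecaster reasoned that three electron pairs would move around this ring in a single cyclic transition state with no intermediate. For the height of the barrier, it reasoned that an alkene partner with no activating group should make the reaction costly. The forecaster thought that the allene's central carbon and the two hydroxyl groups should bring the cost down somewhat. On timing, the forecaster argued that the carbon-carbon bond should develop ahead of the hydrogen transfer, because C1 would only pull the hydrogen off C2 once electron density had gathered through the new bond. The forecaster judged that bond making and bond breaking would both be considerable at the saddle, so it expected the transition state near the middle of the path.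

Now the path itself, with two conventions set down at the start. For the energies, what follows is electronic energy at B3LYP-D3(BJ)/def2-SVP in the gas phase wherever nothing else is named, with each barrier counted from the complex of the two partners. For the bonds, the bond orders are of Wiberg's kind, in the IAO basis.

The place to look at the reactant end is the gap between the two molecules and the position of H2 on C2: 4% into the stretch of the path in which the bonds change, the electronic energy at B3LYP-D3(BJ)/def2-SVP in the gas phase stands at 16.5 kcal/mol above the complex of the two partners; C1-H2 is 2.10 Å long (bond order 0.04), C3-C9 is 2.44 Å long (0.09), C2-H2 is 1.11 Å long (0.88).

Next comes the top of the climb. The calculation gives a 28.8 kcal/mol barrier in electronic energy above the complex of the two partners at B3LYP-D3(BJ)/def2-SVP in the gas phase. With the second method on the same geometry it gives a 34.9 kcal/mol barrier in electronic energy above the complex of the two partners at ωB97M-V/def2-TZVP//B3LYP-D3(BJ)/def2-SVP in the gas phase. On the height: the blind forecast of 30.0 kcal/mol for the barrier in electronic energy above the complex of the two partners at B3LYP-D3(BJ)/def2-SVP in the gas phase came out 1.2 kcal/mol too high, which counts as a hit.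

Where on the path does that top sit? The calculation says that the transition state lies at 48% of the stretch of the path in which the bonds change. On the position: the blind forecast that the transition state would be central does not hold: judged by how far the bond changes have come, the transition state is early.

Beyond the top, the thing to check is which carbon now has H2, and how close C3 and C9 have come: 74% into the stretch of the path in which the bonds change, the electronic energy at B3LYP-D3(BJ)/def2-SVP in the gas phase stands at 6.9 kcal/mol above the complex of the two partners; C1-H2 is 1.13 Å long (bond order 0.83), C3-C9 is 1.89 Å long (0.82), C2-H2 is 1.71 Å long (0.12).

On the shape of the path: the blind forecast that the path would run in one stage holds: the path runs in one stage.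

On the sequence of the two new bonds: the forecast that C3-C9 would change before C1-H2 along the path stays open: the calculation does not settle it.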